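Problem as set: take the step `O[C@H:4]1[CH2:1][CH2:2][C@H:7]1O>>[CH2:1]=[CH2:2].O/[CH:4]=[CH:7]\O`. How high is the barrier, and how long are the two breaking ring bonds, C4-C1 and C2-C7, at the transition state?

The data set of Grambow, Pattanaik and Green reports no path followed down from this saddle point; it checked that the motion of the imaginary mode fits the bonds that change. The saddle point and the energies at B97-D3/def2-mSVP are the set's: electronic energies in the gas phase, each side as the set optimised it, the molecules of a side together as one complex. Ours, at B3LYP-D3(BJ)/def2-SVP on the set's geometries, are the bond orders (Wiberg, IAO basis), the IAO charges and any energy named at that level.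

Solution. Read the structures before anything else. The reactant `O[C@@H:7]1[CH2:2][CH2:1][C@@H:4]1O` is a four-membered carbon ring: C4 and C7 each bear a hydroxyl group, C1 and C2 are methylene carbons. In the products, C1 and C2 make up `[CH2:1]=[CH2:2]`, while C4 and C7 make up `O/[CH:4]=[CH:7]\O`. So C4-C1 breaks and C2-C7 breaks, C1-C2 rises to a double bond, and C4-C7 rises to a double bond. The four reacting atoms are the ring itself, so the transition state is a ring of four atoms.

How high? The forecaster reasoned that splitting such a ring into two alkenes should be costly, because two sigma bonds would have to give before the new pi bonds pay anything back. It thought the oxygen lone pairs on C4 and C7 would stabilise the carbons that lose a bond, and so it expected a barrier below that of the unsubstituted parent ring. The calculation gives a barrier of 81.4 kcal/mol above the reactant. On the barrier: the blind forecast of 62.0 kcal/mol for the barrier was 19.4 kcal/mol too low. For the whole step the calculation gives a reaction energy of 16.4 kcal/mol. The way back has a reverse barrier above the products' complex that comes to 65.0 kcal/mol.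

How long? The forecaster judged the two breaking bonds equivalent by symmetry and expected them to stretch to a like degree. It expected C4-C1 to be the marginally longer one, because the hydroxyl-bearing end could take up more of the unpairing character. For reference, the ring has C4-C1 at 1.55 Å in the reactant and C2-C7 at 1.56 Å. The saddle point shows C4-C1 at 2.10 Å and C2-C7 at 2.28 Å at the transition state. The guess that C4-C1 would be the longer one did not hold at this saddle point. On C4-C1: the forecast of 2.20 Å for C4-C1 was 0.10 Å too long, which counts as a hit. On C2-C7: the forecast of 2.15 Å for C2-C7 was 0.13 Å too short, which counts as a hit. The bond orders there show C4-C1 with a bond order of 0.37 and C2-C7 with a bond order of 0.23. On the position of the saddle point: the transition state is late.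

The answer: a barrier of 81.4 kcal/mol above the reactant at B97-D3/def2-mSVP; C4-C1 at 2.10 Å and C2-C7 at 2.28 Å at the transition state.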